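Groups at the reacting atoms, read straight off the drawing: `COCc1cccc([C:8]#[N+:3][S-:5])c1.Cl[C:1]#[CH:9]>>COCc1cccc(-[c:8]2[n:3][s:5][cH:9][c:1]2Cl)c1`. C8 carries a benzene ring, C1 carries a chlorine atom and C9 carries a hydrogen atom. N3 and S5 carry no substituent: N3 stands between C8 and S5, and S5 is the end of the chain. The benzene ring also carries a methoxymethyl group, and one ring carbon lies between the carbon bonded to C8 and the carbon bearing that group, a meta relationship. So the group is on the ring next to C8, but it is attached to none of the reacting atoms.

Now the two molecules one at a time. The nitrile sulfide `COCc1cccc([C:8]#[N+:3][S-:5])c1` is a linear-drawn chain of three atoms, carbon C8, nitrogen N3 and sulfur S5, with a triple bond between C8 and N3, a formal positive charge on N3 and a formal negative charge on S5. The alkyne `[CH:9]#[C:1]Cl` is a two-carbon unit with a triple bond between C1 and C9, chlorine on C1 and hydrogen on C9. The product is `COCc1cccc(-c2nscc2Cl)c1`, drawn with no formal charges.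

The step drawn here, read from left to right, is a 1,3-dipolar cycloaddition of a nitrile sulfide to an alkyne.

My account of the step, atom by atom. Two bonds form: C8-C1 joins the aryl-bearing end of the chain to the chlorine-bearing alkyne carbon, and S5-C9 joins the sulfur end to the hydrogen-bearing alkyne carbon. No bond is marked as breaking. C8-N3, a triple bond as drawn in the nitrile sulfide, and C1-C9, a triple bond as drawn in the alkyne, both end up as ring bonds of the product. Walking round the new ring from the aryl-bearing carbon: C8, N3, S5, C9, C1, and back to C8. The product ring has five members, and it holds one nitrogen and one sulfur, bonded to each other. In the product the chlorine sits on C1, next to C8, and the hydrogen sits on C9, next to S5. The benzene ring, now a substituent on C8, and its methoxymethyl group come through the step as drawn, unchanged.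

How far a bond has come means the share that it has made of its change in Wiberg bond order between the path's two ends; energies are electronic, at B3LYP-D3(BJ)/def2-SVP, in the gas phase, counted from the complex of the two partners.

This step's barrier is 15.8 kcal/mol and its reaction energy -76.0 kcal/mol.

The saddle point has C8-C1 at 2.39 Å (bond order 0.21) and S5-C9 at 2.66 Å (bond order 0.25).

On the mean the two forming bonds have come 19% of their way at the saddle point; the 205 steps of its class computed alike show a median of 18%, eight of ten between 16% and 20%: this step lies at the upper edge of that span, within a point of its end.

These steps split at their median reaction energy, -75.4 kcal/mol: the more downhill half has its saddle points at a median of 17%, the other half at 19%: in this class the bonds have come less far at the saddle points of the more downhill steps; this step is of the more downhill half.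

Its class beside two others computed alike, in the order of their median reaction energies; each gives that median and the median of how far the bonds have come at the saddle points: this step's class, 205 steps: -75.4 kcal/mol, 18%; a 4 pi electrocyclic ring closure of a pentadienyl cation, 43 steps: -19.5 kcal/mol, 29%; a [2+2] cycloreversion of a cyclobutanone to a ketene and an alkene, 32 steps: +22.7 kcal/mol, 52%.

Within 2 points of the median of this step's class: there lie eight of ten or more of its steps, and so much a next step of the class has to allow for; less far the more downhill that next step is. On the same geometries the more reliable ωB97M-V/def2-TZVP gives this step a reaction energy of -84.7 kcal/mol. At ωB97M-V/def2-TZVP the median reaction energy for this step's class would be about -83 kcal/mol in place of -75.4 kcal/mol.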